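`CC(=O)[C:5]([CH-:9][N+:2](C)=[CH2:10])=[C:6](C)[CH3:8]>>CC(=O)/[C:5](=[CH:9]/[N:2](C)[CH3:10])[C:6](C)=[CH2:8]`

`CC(C)[C:5]([CH-:9][N+:2](C)=[CH2:10])=[C:6](C)[CH3:8]>>CC(C)/[C:5](=[CH:9]/[N:2](C)[CH3:10])[C:6](C)=[CH2:8]`

As drawn, from left to right, either reaction is a [1,6] shift of hydrogen from a methyl group, cis to the dipole on the far carbon of the vinyl group, to the methylene end of a vinyl azomethine ylide, giving an N-methyl-1-aminodiene.

What stays the same in the acetyl member and the isopropyl member is the chain of reacting atoms. In each reactant, N2 carries a formal positive charge and a methyl group, is double-bonded to the methylene carbon C10, and is single-bonded to C9, which carries the formal negative charge. C9 is joined to C5, and C5 is double-bonded to C6, which bears two methyl groups; one of these is C8, the carbon that holds the migrating hydrogen H8. In both reactions H8-C10 forms and H8-C8 breaks. As drawn, C8-C6 rises to a double bond, C6-C5 drops to a single bond, C5-C9 rises to a double bond and N2-C10 drops to a single bond. The one group that is changed stands on C5: an acetyl group in the acetyl member, an isopropyl group in the isopropyl member. No bond to C5 forms or breaks; it lies two bonds from C8 and three from C10. Each product is a neutral aminodiene: N2 bears two methyl groups, one of them C10; C9 is double-bonded to C5; and C6 is double-bonded to C8, now a methylene end, with the changed group still on C5.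

Gaps of 1.0 kcal/mol or less are left uncalled; one set of geometries, from B3LYP-D3(BJ)/def2-SVP, serves both kinds of energy, and the harmonic frequencies come from there too; a barrier means, for both members, the height above the reactant at its lowest located minimum; the level B3LYP-D3(BJ)/def2-SVP and the gas phase apply to every barrier here; a free energy here means 298.15 K and an ideal gas at 1 atm for every molecule.

The acetyl member's barrier stands at 2.8 kcal/mol and the isopropyl member's at 4.0 kcal/mol in electronic energy: the two lie 1.2 kcal/mol apart, and the acetyl member has the lower barrier.

In free energy the calculation gives 3.0 kcal/mol for the acetyl member and 3.4 kcal/mol for the isopropyl member; the gap, 0.4 kcal/mol, is too close to call.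

From electronic energy to free energy the acetyl member's barrier moves by +0.2 kcal/mol and the isopropyl member's by -0.6 kcal/mol; the gap, the isopropyl member's barrier less the acetyl member's, goes from +1.2 kcal/mol to +0.4 kcal/mol: a move of 0.8 kcal/mol.

Across 58 counted pairs of 63 reactions in this class, the sizes of the moves have these medians: 0.5 kcal/mol for a barrier, 0.4 kcal/mol for a gap; for eight of ten gaps the move is 0.8 kcal/mol or less; of the 32 pairs whose gap is called in electronic energy, the order in free energy is the same in 24, the reverse in none and too close to call in 8; the class's count takes in this pair too.

For a further pair of this class, the gap in electronic energy carries over to free energy as it is, within 0.8 kcal/mol in eight cases of ten; a single barrier moves further, though by less than twice as much: 0.5 kcal/mol in the median against 0.4 kcal/mol; what is counted is what the change of the kind of energy does to a pair's gap, not the error of the harmonic treatment.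

This pair's gap moves by 0.8 kcal/mol, within the allowance of 0.8 kcal/mol; and the order that is called in electronic energy cannot be called in free energy.

How often such an estimate holds was counted on some computed cases of the class; for further cases it may hold less often.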